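I write the reaction down: `c1c(C2O[C@@H]([CH:3]=[CH2:7])[C@H](Sc3ccccc3)N=2)ccc(C)c1.c1cc(ccc1F)[C:8]#[N+:6][O-:4]>>c1c([C:8]2=[N:6][O:4][C@@H:3]([CH2:7]2)[C@@H]2OC(c3ccc(cc3)C)=N[C@H]2Sc2ccccc2)ccc(F)c1`. What sits on the reacting atoms? C3 and C7 belong to the substrate. C7 is a bare terminal methylene. C3 is its vinyl neighbour, and it is bonded to a ring carbon that also bears the ring oxygen. That ring is five-membered, with one oxygen and one nitrogen. It carries a phenylthio group and a methylphenyl group. C8, N6 and O4 belong to the fluorophenyl nitrile oxide. C8 bears the fluorophenyl ring, and N6 sits between C8 and O4.

Read left to right, the step is a cycloaddition of a nitrile oxide to a terminal alkene.

Now the bonds. C7-C8 forms. C3-O4 forms. C3, C7, C8, N6 and O4 close a new ring. C7-C3 drops to a single bond, and C8-N6 drops from a triple to a double bond. I commit to that picture.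

What would one expect from these structures? The forecaster was given the structures, the bonds that change, the method and what was asked, and no number. The forecaster reasoned that C7 would be the open end, and that the carbon end of the dipole would carry the main frontier overlap. It expected C7-C8 to be the tighter contact at the transition state. It reasoned that C3-O4 should be the longer contact, since the neighbouring ring would draw electron density away through its oxygen and would stand in the way. The forecaster expected the alkene to react like a simple terminal alkene. It reasoned that the partners would hold each other through contacts of their aryl rings, the sulfur substituent and the polar ring in the gas phase. It thought that part of this gain would be lost on bringing the dipole over the vinyl group. The nitrile oxide should also pay for bending. It concluded that these costs should raise the barrier. The origin of both geometries and energies is OrbMol v2, which is a neural network potential. The potential mimics ωB97M-V with def2-TZVPD. A small network taught on like steps at the potential's target DFT level corrected both geometries and energies.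

Now the saddle point itself. The transition state shows lengths of 2.15 Å for C7-C8 and 2.26 Å for C3-O4. Taking C7-C8 on its own: the forecast of 2.20 Å for C7-C8 is 0.05 Å longer than the calculated value. The forecast of 2.40 Å for C3-O4 is 0.14 Å longer than the calculated value.

How far have the bonds changed? GFN2-xTB provided charges and Wiberg bond orders. I read a bond order of 0.27 for C7-C8 at the saddle and a bond order of 0.20 for C3-O4. The bonds that the partners bring with them show a bond order of 1.68 for C7-C3, a bond order of 2.06 for C8-N6 and a bond order of 1.38 for N6-O4.

Which way does charge go? The substrate has given up electron density at the saddle point, and the fluorophenyl nitrile oxide has taken up electron density at the saddle point.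

I turn to the product. The new ring has C7-C8 of length 1.50 Å at the path's end and C3-O4 measuring 1.44 Å at the path's product end.

How high is the climb? Barriers count from the partners' complex, as gas-phase electronic energy. The computation finds an activation barrier of 20.1 kcal/mol. The blind forecast of 15.0 kcal/mol for the barrier lies 5.1 kcal/mol under the calculated value. Last comes the energy balance: this step carries a -44.9 kcal/mol reaction energy, between the two end minima. Only one starting arrangement and conformer of the partners was followed.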